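Start with the drawing and the groups at its reacting atoms: `Brc1ccc[n:7]c1.Clc1ccc([C:3](=[O:4])[O:9][OH:6])cc1>>Brc1ccc[n+:7]([O-:6])c1.Clc1ccc([C:3]([OH:4])=[O:9])cc1`. The step drawn here, read from left to right, is an oxidation of a pyridine at nitrogen to its N-oxide by a peracid.

In the bromopyridine, N7 is a ring nitrogen that carries no hydrogen and no substituent. Its two neighbours are ring carbons, each bearing one hydrogen. The bromine stands meta to N7, on the ring carbon one atom beyond one of those neighbours. In the peracid, the reacting atoms form a chain on a benzene ring. C3 is attached directly to that ring, with a double bond to O4 and a single bond to O9. O9 is joined to O6, and H6 ends the chain on O6. The chlorine stands on the benzene ring para to C3.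

Two bonds form and two break. O6 passes from O9 to N7: N7-O6 forms and O6-O9 breaks. H6 passes from O6 to O4: O6-H6 breaks and H6-O4 forms. At the carbon, C3-O4 drops to a single bond and O9-C3 rises to a double bond. In the pyridine product, N7 carries a formal plus charge and O6, now bare of hydrogen, a formal minus charge. The other product is a carboxylic acid, with O9 as its carbonyl oxygen and O4 as its hydroxyl oxygen.

Every barrier is taken from the separated molecules; every structure stays as optimised in the gas phase; a solvent model changes the energy alone; every barrier here is an electronic energy at B3LYP-D3(BJ)/def2-SVP. For this step a barrier of 7.1 kcal/mol in a conductor-like polarizable continuum model of acetonitrile stands beside one of 8.0 kcal/mol in the SMD (solvation model based on density) continuum model of acetonitrile; the shift with the change of model is +0.9 kcal/mol. In the class as counted, 55 steps, the shifts centre on a median of +1.4 kcal/mol, with eight of ten inside +0.9 kcal/mol to +1.7 kcal/mol; this step belongs to those counted and lies at the lower edge of that span. Turning to a further step of this class, its barrier in the conductor-like model of acetonitrile plus 1.4 kcal/mol stands for the one in the SMD model of acetonitrile, the margin being 0.5 kcal/mol, the farthest that the span runs from its median; no error of a continuum model is in that margin, only the spread of the shift. For the step at hand, 7.1 kcal/mol plus 1.4 kcal/mol gives 8.5 kcal/mol, while the SMD model of acetonitrile gives 8.0 kcal/mol; the two lie 0.5 kcal/mol apart, inside the margin; with nothing added the gap would be 0.9 kcal/mol.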